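`CN=[C:2]=[N:6]C.[O:7]=[CH:8][OH:1]`

Notes for later. Each nitrogen of the carbodiimide carries a methyl group, and its central carbon C2 has those two nitrogens as its only neighbours, with a double bond to each. The partner is formic acid, whose carbon C8 bears one hydrogen, the carbonyl oxygen O7 and the hydroxyl oxygen O1, and O1 holds H1. The reaction as drawn: `CN=[C:2]=[N:6]C.[O:7]=[CH:8][OH:1]>>C/N=[C:2](/[NH:6]C)[O:7][CH:8]=[O:1]`. The step drawn here, read from left to right, is an addition of a carboxylic acid to a carbodiimide over a ring of six, giving the O-acylisourea. The left side has two molecules, the right side one, the O-acylisourea. H1 passes from O1 to N6: the N6-H1 bond forms and O1-H1 breaks. O7 gets a new bond to C2, the bond C2-O7, and N6-C2 drops to a single bond. Within the former acid, O7-C8 drops to a single bond and C8-O1 rises to a double bond. On the product side O7 links C2 to a formyl group, and N6 bears a methyl group and the former H1. The comparison is of electronic energies in the gas phase; by reaction energy is meant the difference between the separate, relaxed molecules of the two sides; only the level of the energy changes: the geometries are those of B3LYP-D3(BJ)/def2-SVP. For this step the calculation gives a reaction energy of -20.6 kcal/mol at B3LYP-D3(BJ)/def2-SVP and of -18.0 kcal/mol at ωB97M-V/def2-TZVP: a shift of +2.6 kcal/mol. Over 49 counted steps of this class, the shift has a median of +2.3 kcal/mol, eight of ten from +2.0 kcal/mol to +3.1 kcal/mol; this step is among those counted and lies inside that span. With a further step of this class in hand, add 2.3 kcal/mol to the value at B3LYP-D3(BJ)/def2-SVP, and the result estimates its reaction energy at ωB97M-V/def2-TZVP, usually to within 0.8 kcal/mol, as far as that span reaches from the median; it is the shift's spread that the margin measures: how near either level comes to the true value is another matter. For this step the rule yields -20.6 kcal/mol plus 2.3 kcal/mol, that is -18.3 kcal/mol, against -18.0 kcal/mol at ωB97M-V/def2-TZVP, a gap of 0.3 kcal/mol, inside the margin.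

How often such an estimate holds was counted on some computed cases of the class; for further cases it may hold less often.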